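`C=C[N:5]=[N+:4]=[N-:9].CC(C)(C)O/[CH:6]=[CH:8]/C`

Look at what stays the same in both reactions. The partner is `CC(C)(C)O/[CH:6]=[CH:8]/C`, with a tert-butoxy group on C6 and a methyl group on C8, and it meets an azide whose chain runs N5, N4, N9. Here is one of the two reactions as drawn: `C=C[N:5]=[N+:4]=[N-:9].CC(C)(C)O/[CH:6]=[CH:8]/C>>C=C[N:5]1[N:4]=[N:9][C@H:8](C)[C@H:6]1OC(C)(C)C`. And here is the other: `N#CC[N:5]=[N+:4]=[N-:9].CC(C)(C)O/[CH:6]=[CH:8]/C>>CC(C)(C)O[C@@H:6]1[N:5](CC#N)[N:4]=[N:9][C@H:8]1C`. In each of them, N5-C6 forms and N9-C8 forms, while C6-C8 drops to a single bond and N5-N4 drops to a single bond. Each product carries a ring of five atoms: N5, N4, N9, C8 and C6.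

What differs? Only the group on N5: a vinyl group in `C=C[N:5]=[N+:4]=[N-:9]`, a cyanomethyl group in `N#CC[N:5]=[N+:4]=[N-:9]`. That group stands directly on an atom that gains a bond in the step. You can now put three questions. What does the change do to the barrier? What happens at N5 itself? Does the end of the step shift as well? Keep them open and take the barrier now.

Before any number, note that unless something else is named, barriers are counted from the separated molecules and given in electronic energy, in the gas phase, at ωB97M-V/def2-TZVP//B3LYP-D3(BJ)/def2-SVP. How high is the barrier, then? In the calculation, from the cyanomethyl member to the vinyl member the barrier in electronic energy above the separated molecules at ωB97M-V/def2-TZVP//B3LYP-D3(BJ)/def2-SVP in the gas phase goes up by 3.1 kcal/mol, from 17.9 kcal/mol to 21.0 kcal/mol.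

Now open up each transition state and read it bond by bond; what you make of the two is up to you. For what comes next, the charges are IAO charges and the bond orders are of Wiberg's kind, in the IAO basis, at B3LYP-D3(BJ)/def2-SVP. The group stands on N5. The bond to ask about next is N5-C6, set against N9-C8. Which of the two has come further in each member? At the transition state of the cyanomethyl member, N9-C8 is further along than N5-C6. Turn to the vinyl member: at the transition state of the vinyl member, N5-C6 is less advanced than N9-C8.

How do those bonds and the other reacting atoms compare between the members? The two members are about the same in the share of its change in bond order that N5-C6 has made, the share of its change in bond order that N9-C8 has made, the charge on N9, the charge on C6 and the charge on C8, all at the transition state.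

Now take N5, the atom that carries the group. What charge does it hold? The charge on N5 at the transition state of the cyanomethyl member, -0.29 e, is more negative than that at the transition state of the vinyl member, -0.23 e.

And where on the path does the saddle point lie? The transition state is early in both members.

Where does the step end? Compare the two products, `C=CN1N=N[C@H](C)[C@H]1OC(C)(C)C` and `C[C@@H]1N=NN(CC#N)[C@H]1OC(C)(C)C`. You find that the reaction energy in electronic energy between the separate, relaxed molecules of the two sides at ωB97M-V/def2-TZVP//B3LYP-D3(BJ)/def2-SVP in the gas phase for the vinyl member, -33.6 kcal/mol, is higher than that for the cyanomethyl member, -38.4 kcal/mol.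

And what about the barriers at the level used for the geometries? The barrier in electronic energy above the separated molecules at B3LYP-D3(BJ)/def2-SVP in the gas phase for the cyanomethyl member, 9.4 kcal/mol, is lower than that for the vinyl member, 13.0 kcal/mol.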